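A: Start with `C=C[N:3](O)[CH2:7][CH2:5]C`. N3 bears a hydroxyl group, a vinyl group and the propyl chain. C7 is the chain carbon bonded to N3; it bears H7 and is bonded to C5, a methylene carbon that ends in a methyl group.

B: And the products?

A: `[H]/[C-:7]=[N+:3](\O)C=C` and ethane, `C[CH3:5]`. C7-C5 breaks, C7-H7 breaks, and C5-H7 forms. C7, C5 and H7 make a ring of three atoms at the transition state. In the drawn product C7 keeps only N3 and one hydrogen, with a formal negative charge on C7 and a positive one on N3.

B: What would one expect from the drawings alone?

A: The forecaster reasoned that a hydrogen bridging two carbons that are being pulled apart should be costly, so it expected a high barrier. The forecaster judged the charge-separated fragment to be high in energy, so the transition state should look much like the separated products. It reasoned that the stretching of the carbon-carbon bond should be the softer motion, so that this bond would change ahead of the hydrogen transfer. The forecaster pictured both changes passing through a single saddle in one continuous motion, so no pause would appear.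

B: Then the conventions, before anything is quoted.

A: For all that comes next, energies are given in electronic energy at B3LYP-D3(BJ)/def2-SVP in the gas phase, unless something else is named, and a barrier is counted from the minimum at the reactant end of the path. Likewise, bond orders are Wiberg bond orders in the IAO basis.

B: How high is the saddle?

A: The calculation gives a barrier of 74.6 kcal/mol in electronic energy above the minimum at the reactant end of the path at B3LYP-D3(BJ)/def2-SVP in the gas phase. On the same geometry the calculation gives a barrier of 80.1 kcal/mol in electronic energy above the minimum at the reactant end of the path at ωB97M-V/def2-TZVP//B3LYP-D3(BJ)/def2-SVP in the gas phase.

B: And the forecast value?

A: On the height: the blind forecast of 72.0 kcal/mol for the barrier in electronic energy above the minimum at the reactant end of the path at B3LYP-D3(BJ)/def2-SVP in the gas phase came out 2.6 kcal/mol too low.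

B: Where on the path does the saddle sit?

A: By the calculation, the transition state lies at 38% of the stretch of the path in which the bonds change. On the position: the blind forecast that the transition state would be late does not hold: judged by how far the bond changes have come, the transition state is early.

B: Show me H7 between its two carbons, past the saddle.

A: The place to look is the middle of the stretch, at all three sides of the ring: 50% into the stretch of the path in which the bonds change, the electronic energy at B3LYP-D3(BJ)/def2-SVP in the gas phase stands at 69.7 kcal/mol above the minimum at the reactant end of the path; C5-H7 is 1.19 Å long (bond order 0.61), C7-H7 is 1.38 Å long (0.33), C7-C5 is 2.33 Å long (0.27).

B: Which of the two breaking bonds goes ahead?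

A: The calculation marks each one: C7-C5 is half changed at 38% of the stretch of the path in which the bonds change, and C7-H7 is half changed at 44% of that stretch. On the sequence: the blind forecast that C7-C5 would change before C7-H7 along the path has the numbers leaning for it: they put C7-C5 ahead, though not by enough on every measure for a firm call.

B: Is there any pause between the changes?

A: On the shape of the path: the forecast that the path would run in one stage holds: along the path the bonds change in one stage.

B: Then the product end. What do ethane and the remaining fragment look like there?

A: Look again at the same three distances, now with the two fragments apart: 99% into the stretch of the path in which the bonds change, the electronic energy at B3LYP-D3(BJ)/def2-SVP in the gas phase stands at 55.9 kcal/mol above the minimum at the reactant end of the path; C5-H7 is 1.11 Å long (bond order 0.90), C7-H7 is 1.96 Å long (0.06), C7-C5 is 2.80 Å long (0.05).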